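Student: How far apart do the barriers of this step lie between two kinds of calculation, and what do I allow for on a next step of its class?

Tutor: Let us begin with the drawing, `[N-:3]=[N+:9]=[O:6].CC(=O)C1=CC(=O)[CH:5]=[CH:4]C1=O>>CC(=O)C1=CC(=O)[C@H:5]2[O:6][N:9]=[N:3][C@H:4]2C1=O`. The step drawn here, read from left to right, is a 1,3-dipolar cycloaddition of nitrous oxide to an alkene. The alkene carbons C5 and C4 belong to a six-membered ring, an acetyl-substituted benzoquinone, and each bears one hydrogen. Each also sits next to a ring carbonyl group. The carbonyl beside C4 is bonded to the ring carbon that carries the acetyl group, while the carbonyl beside C5 is bonded to the ring's remaining alkene carbon. The other molecule is a chain of three atoms: N3 at one end with the formal negative charge, N9 in the middle with the formal positive charge, and O6 at the other end. Two bonds form: O6-C5 and N3-C4. C5-C4 drops to a single bond, and O6-N9 drops to a single bond. The product has a new five-membered ring of C5, O6, N9, N3 and C4, fused to the six-membered ring, with C5 now bearing O6 and C4 now bearing N3.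

On geometries from B3LYP-D3(BJ)/def2-SVP throughout: electronic energies in the gas phase, with barriers from the separated molecules. The barrier of this step: 33.0 kcal/mol at M06-2X/def2-TZVP; 29.6 kcal/mol at ωB97M-V/def2-TZVP; the move, -3.4 kcal/mol. Eight of ten of the 79 steps of its class computed alike show a move between -3.5 kcal/mol and -2.7 kcal/mol, with a median of -3.1 kcal/mol: this step lies inside that span. For a next step computed alike expect the barrier at ωB97M-V/def2-TZVP within 0.4 kcal/mol of its barrier at M06-2X/def2-TZVP plus the class's median: it held in eight of ten or more of these steps. Taken as it is, this step's barrier at M06-2X/def2-TZVP misses the one at ωB97M-V/def2-TZVP by 3.4 kcal/mol; the class's median added gives a sum of 29.9 kcal/mol, 0.3 kcal/mol away: within the allowance. The 79 steps counted include this step.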